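`CC(C)Cc1cccc[c:9]1-[c:2]1[n:7][o:4][c:8](=O)[o:3]1`

Reading the drawing first. C2 carries the aryl ring through C9, and the ring carbon next to C9 carries the isobutyl group. The heterocycle has five ring atoms. C2 is bonded to N7 and O3, N7 is bonded to O4, and C8 sits between O4 and O3 with a carbonyl oxygen outside the ring. The step as drawn: `CC(C)Cc1cccc[c:9]1-[c:2]1[n:7][o:4][c:8](=O)[o:3]1>>CC(C)Cc1cccc[c:9]1[N:7]=[C:2]=[O:3].O=[C:8]=[O:4]`. As drawn, from left to right, this step is a loss of carbon dioxide from a dioxazolone to an isocyanate (the Lossen type). C9-N7 forms, while C9-C2, N7-O4 and C8-O3 break. On the product side N7, C2 and O3 make up the isocyanate group, and C8 and O4 stand in carbon dioxide.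

Now what one would expect from these structures. The forecaster reasoned that N7-O4 would be the weakest link in the ring. It reasoned that stretching N7-O4 would push electron density toward O4, and that C8-O3 would loosen in response. The forecaster expected N7-O4 to change ahead of C8-O3 along the path. The forecaster thought C9-C2 and C9-N7 would change in response to electron deficiency developing at N7. The forecaster reasoned that spreading the bond breaking over several bonds would ease the barrier, and that the migrating aryl group would stabilise the transition state. The transition state should be central, with N7-O4 already stretched and the aryl shift only beginning. The forecaster pictured a path in two stages. The aryl group would complete its shift in a second phase and the carbon dioxide would leave.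

Conventions, so I don't have to look them up again: barriers are counted from the minimum at the reactant end of the path; unless something else is named they are given in electronic energy, in the gas phase, at B3LYP-D3(BJ)/def2-SVP. For the bonds, bond orders are Wiberg bond orders in the IAO basis and charges are IAO charges.

Where does the transition state lie? The transition state comes at 33% of the stretch of the path in which the bonds change. How high is it? The calculation gives a 41.8 kcal/mol barrier in electronic energy above the minimum at the reactant end of the path at ωB97M-V/def2-TZVP//B3LYP-D3(BJ)/def2-SVP in the gas phase. The optimised path itself has a 37.9 kcal/mol barrier in electronic energy above the minimum at the reactant end of the path at B3LYP-D3(BJ)/def2-SVP in the gas phase. The blind forecast of 35.0 kcal/mol for the barrier in electronic energy above the minimum at the reactant end of the path at B3LYP-D3(BJ)/def2-SVP in the gas phase lies 2.9 kcal/mol under the calculated value. The blind forecast that the transition state would be central holds: the four forming and breaking bonds have made 44% of their change in bond order at the transition state, on average: by that measure (under 40% early, over 60% late) it is central; where it lies on the way, in per cent of the stretch, is another measure.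

Do the bonds change together or one after the other? Along the path C9-N7 lags behind N7-O4. The blind forecast that N7-O4 would change before C8-O3 along the path stays open: the calculation does not settle it. As for the shape of the path, the forecast that the path would run in two stages does not hold: along the path the bonds change in one stage.

The bonds to watch now are C9-N7 and C9-C2: at 49% of the stretch of the path in which the bonds change the electronic energy at B3LYP-D3(BJ)/def2-SVP in the gas phase is 28.9 kcal/mol above the minimum at the reactant end of the path, with C9-N7 at 1.91 Å (bond order 0.44), C9-C2 at 1.59 Å (0.66), N7-O4 at 2.23 Å (0.07), C8-O3 at 2.28 Å (0.08). Staying with C9-N7 and C9-C2, at 99% of that stretch the energy is -21.4 kcal/mol, with C9-N7 at 1.45 Å (bond order 0.92), C9-C2 at 2.07 Å (0.08), N7-O4 at 2.77 Å (0.00), C8-O3 at 2.56 Å (0.01). At 99% of that stretch the path is not yet at its end: the energy there lies 27.5 kcal/mol above the minimum at the product end of the path. The whole step comes to a -48.9 kcal/mol reaction energy in electronic energy between the minima at the two ends of the path at B3LYP-D3(BJ)/def2-SVP in the gas phase.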